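Which bonds have to be made and broken between the labelled atoms of `c1c[cH:6][n:4][n:7][cH:9]1.CC(C)(C1CC1)[C:3]#[CH:5]>>CC(C)(C1CC1)[c:3]1[cH:6]cc[cH:9][cH:5]1.[N:7]#[N:4]`? As drawn, from left to right, this step is a Diels-Alder reaction of a triazine or pyridazine with an alkyne in which dinitrogen leaves in the same kinetic step. From the saddle point the path followed at this level leads down to the aromatic ring and dinitrogen and passes the bicyclic adduct's geometry without stopping at a minimum.

Now read the drawing with me. On the left you have pyridazine, a six-membered ring with two adjacent nitrogen atoms, and a terminal alkyne. In the ring, N4 and N7 are neighbours, N4 is bonded to C6, and N7 is bonded to C9. What sits on those two carbons? One hydrogen each. In the alkyne, C5 carries a hydrogen, and C3 carries a carbon that bears two methyl groups and a cyclopropyl ring. Now turn to the product side. C9-C5 forms and C6-C3 forms, and these two new bonds tie C3 and C5 into the carbon ring. C9-N7 is lost and N4-C6 is lost. What becomes of the nitrogens? N7 and N4 leave as dinitrogen, two atoms joined by a triple bond. The other product is a monosubstituted benzene, with its substituent on C3, with C5 and C6 as the ring neighbours of C3, and with C9 bonded to C5.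

One set of geometries, optimised at B3LYP-D3(BJ)/def2-SVP, serves both levels; the energies are electronic, in the gas phase; by reaction energy is meant the difference between the separate, relaxed molecules of the two sides. The reaction energy of this step is -95.9 kcal/mol at M06-2X/def2-TZVP, -97.7 kcal/mol at ωB97M-V/def2-TZVP, a shift of -1.8 kcal/mol. In this class, with 296 steps counted, the same change of level shifts the reaction energy by -1.4 kcal/mol in the median, by -1.8 kcal/mol to -0.9 kcal/mol in eight of ten; this step is among those counted and lies at the lower end of that span. For a further step in this class, take 1.4 kcal/mol off its reaction energy at M06-2X/def2-TZVP to estimate the one at ωB97M-V/def2-TZVP, allowing 0.5 kcal/mol (how far that span reaches from its median); such a margin covers the move from one level to the other and says nothing of the error left at the second. This step by the rule: -95.9 kcal/mol less 1.4 kcal/mol comes to -97.3 kcal/mol, against -97.7 kcal/mol at ωB97M-V/def2-TZVP, a gap of 0.4 kcal/mol, inside the margin; the rule aside, 1.8 kcal/mol separates the value at M06-2X/def2-TZVP from the value at ωB97M-V/def2-TZVP.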